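`C[C:2](C)=[C:8]=O.Cl[C:1]#[CH:6]`

Which bonds have to be made and broken, and between which of C1, C2, C6 and C8, in `C[C:2](C)=[C:8]=O.Cl[C:1]#[CH:6]>>C[C:2]1(C)[C:8](=O)[CH:6]=[C:1]1Cl`?

As drawn, from left to right, this step is a [2+2] cycloaddition of a ketene with an alkyne to a cyclobutenone.

What stands on each side? On the left is the ketene `C[C:2](C)=[C:8]=O`, with C2 doubly bonded to C8 and C8 doubly bonded to oxygen, beside the alkyne `[CH:6]#[C:1]Cl`, with its triple bond C6-C1. On the right is a single molecule, the cyclobutenone `CC1(C)C(=O)C=C1Cl`, whose ring has four carbon atoms.

Which bonds are new, and which are gone? Two bonds form, C2-C1 and C8-C6. No bond is gone entirely. C2-C8 drops to a single bond, and C6-C1 drops to a double bond.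

What sits at the reacting atoms? C2 carries two methyl groups, C8 the oxygen, C1 the chlorine and C6 the hydrogen.

The comparison is of electronic energies in the gas phase; each reaction energy is taken between the separate, relaxed molecules of the two sides; one set of geometries, optimised at B3LYP-D3(BJ)/def2-SVP, serves both levels.

For this step the calculation gives a reaction energy of -55.1 kcal/mol at B3LYP-D3(BJ)/def2-SVP and of -48.4 kcal/mol at B3LYP-D3(BJ)/def2-TZVP, a shift of +6.7 kcal/mol.

Within the class, over 76 counted steps, the median shift is +7.1 kcal/mol, with eight of ten between +5.9 kcal/mol and +8.0 kcal/mol; this step is among those counted and lies inside that span.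

With a further step of this class in hand, the estimate of the reaction energy at B3LYP-D3(BJ)/def2-TZVP is the value at B3LYP-D3(BJ)/def2-SVP plus 7.1 kcal/mol, usually to within 1.2 kcal/mol (how far the span above reaches from its median); such a margin covers the move from one level to the other and says nothing of the error left at the second.

Applied to this step, the rule turns -55.1 kcal/mol into -48.0 kcal/mol (plus 7.1 kcal/mol), against -48.4 kcal/mol at B3LYP-D3(BJ)/def2-TZVP; 0.4 kcal/mol apart, inside the margin.

How often such an estimate holds was counted on some computed cases of the class; for further cases it may hold less often.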